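`O=c1o[cH:7][cH:5][cH:3][cH:4]1.C[C:2](C)=[CH:9]Cl>>C[C:2]1(C)[C@H:4]2C(=O)O[C@H:7]([CH:5]=[CH:3]2)[C@@H:9]1Cl`

`O=c1o[cH:7][cH:5][cH:3][cH:4]1.C[C:2](C)=[CH:9]C=O>>C[C:2]1(C)[C@H:4]2C(=O)O[C@H:7]([CH:5]=[CH:3]2)[C@@H:9]1C=O`

The two reactions drawn here belong to one class: read from left to right, each is a Diels-Alder reaction of a 2-pyrone with an alkene.

One group is all that changes: C9 of the alkene carries a chlorine atom in the chloro member and a formyl group in the formyl member. Everything else in the two drawings is shared. The other partner in both is the same pyrone, a six-membered lactone ring. Going round it from the ring oxygen: C7, C5, C3, C4, then the ring carbonyl carbon, which closes back onto the oxygen. C7, C5, C3 and C4 make up the diene, with C4 and C7 as its ends. In the alkene, C2 bears two methyl groups, C9 bears one hydrogen and the varied group, and the double bond is C2-C9. Two bonds form in each reaction: C4-C2 forms and C7-C9 forms. No bond breaks. In the pyrone ring, C4-C3 drops to a single bond, C5-C7 drops to a single bond, and C3-C5 rises to a double bond. C2-C9 drops to a single bond. Note the place of the varied group: it sits directly on C9, an atom that gains a bond through C7-C9. Each product is a bridged bicyclic lactone: bridgeheads C4 and C7 are joined by three two-atom bridges, namely the lactone unit, the C3-C5 alkene and the saturated C2-C9 link, with the chlorine or the formyl group still on C9.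

A barrier means, for both members, the height above the separated molecules; which barrier is the lower is said only for gaps over 1.0 kcal/mol; the level and the medium stay the same throughout: B3LYP-D3(BJ)/def2-SVP, in the gas phase; both kinds of energy rest on the geometries computed at B3LYP-D3(BJ)/def2-SVP, and the harmonic frequencies are computed there too; zero-point-corrected means that the zero-point energy of the harmonic vibrations is added to the electronic energy.

In electronic energy the barrier is 18.6 kcal/mol for the chloro member and 16.5 kcal/mol for the formyl member; the gap is 2.1 kcal/mol, and the lower barrier is the formyl member's.

The chloro member's barrier stands at 20.0 kcal/mol and the formyl member's at 18.1 kcal/mol in the zero-point-corrected energy, a gap of 1.9 kcal/mol with the formyl member as the lower.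

The change from electronic energy to the zero-point-corrected energy moves the chloro member's barrier by +1.4 kcal/mol and the formyl member's by +1.6 kcal/mol; the gap between the two, counted as the formyl member's barrier less the chloro member's, changes from -2.1 kcal/mol to -1.9 kcal/mol, by 0.2 kcal/mol.

With 178 pairs of 125 reactions of this class counted, 1.5 kcal/mol is the median size of a barrier's move and 0.1 kcal/mol that of a gap's; eight of ten gaps move by 0.2 kcal/mol or less; the order that is called in electronic energy, in 128 pairs, stands in the zero-point-corrected energy in 126, is turned round in none and is too close to call in 2; this pair is one of those counted.

As for a further pair of this class, carry the gap over from electronic energy to the zero-point-corrected energy unchanged and allow 0.2 kcal/mol, which covers eight cases of ten; a barrier by itself moves by 1.5 kcal/mol in the median, at least twice as far as a gap (0.1 kcal/mol); these numbers leave aside how near the harmonic treatment comes to the truth.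

With 0.2 kcal/mol, the move of this pair's gap lies within the allowance of 0.2 kcal/mol; the order of the two holds, with the formyl member the lower in electronic energy as in the zero-point-corrected energy.

How often such an estimate holds was counted on some computed cases of the class; for further cases it may hold less often.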